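`C[C@@H]1C[C@H](C)[CH2:2][N:3]([C:6](=[O:1])[c:4]2c3ccc(Nc4n[nH]c5cccnc45)cc3s[n:5]2)[CH2:7]1`

The part that moves is the bond C6-N3, which joins a carbonyl carbon to the nitrogen of a piperidine ring in this molecule: `C[C@@H]1C[C@H](C)[CH2:2][N:3]([C:6](=[O:1])[c:4]2c3ccc(Nc4n[nH]c5cccnc45)cc3s[n:5]2)[CH2:7]1`. The motion is a rotation about the carbon-nitrogen bond in a tertiary amide. On N3 sit the ring methylene carbons C2 and C7, and a pair of methyl groups lies further round the piperidine ring. C6 carries O1 and also C4 of an isothiazole ring, which is fused to a benzene ring bearing an amine link to a fused pyrazole and pyridine pair. Behind geometries and energies stands OrbMol v2, which is a neural network potential.

Working from the drawing alone, the forecaster took the methyl groups to sit equatorial, far from the axis, and judged the piperidine ring almost mirror-symmetric, making the swap of C2 and C7 close to a degenerate exchange. N3 was pictured as almost planar at the minimum, donating its lone pair into the carbonyl. The electron-poor aromatic group on C6, with N5 beside C4, was thought to make the carbonyl a little more demanding of that donation and to support the barrier. Against this, crowding between the piperidine methylene groups and the fused ring was taken to twist the amide and the heteroaryl group out of a common plane, and the relief of that strain at the saddle was counted as lowering the barrier relative to a simple dialkyl amide. With nothing around the molecule to stabilise the polar ground state, the forecaster settled on a moderate barrier. At the saddle, N3 was pictured pyramidalising as conjugation was lost, with the axis stretching towards a single bond, while the carbonyl gained some conjugation with the heteroaryl ring.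

The calculation follows this turn from one end of the path to the other. The zero is the starting form, in gas-phase electronic energy, save where noted. Along the path the molecule passes a saddle point 17.9 kcal/mol above the start in electronic energy, and the same top gives a barrier of 17.7 kcal/mol in free energy at 298 K, low modes after Grimme. A single initial conformer stands behind the barrier. On the barrier in electronic energy the forecaster gave 14.5 kcal/mol, which is 3.4 kcal/mol too low. What of the two ends? End minus start comes to -0.1 kcal/mol in electronic energy, and the two count as level, and the free energy of the step at 298 K comes to 0.0 kcal/mol.

How do the atoms travel between those ends? At the outset C2 stands on the side of O1, and at the finish C7 does. The torsion angle O1-C6-N3-C2 goes from about -5° at the outset to 65° at the top and to about 160° at the finish, and the torsion O1-C6-N3-C7 runs from about -160° through -65° at the top to about 0°. At the top C2 and C7 straddle the carbonyl plane and lean toward O1. Only one of the two paths over the top was followed.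

What becomes of the axis itself? At the outset C6-N3 is 1.36 Å, at the top 1.42 Å, at the finish 1.35 Å. The guess of 1.45 Å for the axis at the transition state proved 0.03 Å too long. What of the atoms around it? The sum of the three bond angles at N3 goes from 356° at the outset to about 340° at the top and to 358° at the finish. C6-O1 moves from 1.22 Å at the outset to 1.21 Å at the top and to 1.22 Å at the finish. What does the fused ring system do meanwhile? The departure from flat about C6-C4 is about 45° at the outset, about 0° at the top and about 45° at the finish, and the group joined through C6-C4 turns as well. All of these figures rest on one method. The potential aims to copy ωB97M-V in def2-TZVPD.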